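Start with the bonds to be made and broken, and read them by atom label off the reaction as drawn: `C/[N+:2]([O-:8])=[CH:3]/c1ccc(F)cc1.c1coc([C:5]#[CH:1])c1>>C[N:2]1[O:8][CH:1]=[C:5](c2ccco2)[C@H:3]1c1ccc(F)cc1`. What do you see? Two bonds form, C3-C5 and O8-C1. C3-N2 drops to a single bond, and C5-C1 drops to a double bond. Where do these atoms sit? C3 carries the fluorophenyl ring, C5 carries the furan ring, and C1 is the alkyne end with its hydrogen. In the product, N2, O8, C1, C5 and C3 stand in a ring of five atoms.

As drawn, from left to right, this step is a 1,3-dipolar cycloaddition of a nitrone to an alkyne.

At the saddle point the reacting atoms form a ring of five atoms. That saddle point and the minima on both sides were optimised at B3LYP-D3(BJ)/def2-SVP in the gas phase, and every other level you meet here is a single point on those structures. Now ask: how high is the barrier, how far down does the product lie, and how far do those numbers differ from level to level?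

Here the level is B3LYP-D3(BJ)/def2-SVP in the gas phase, energies are told in electronic energy and a barrier is measured from the separated molecules, save where something else is named. Begin with the geometry's own level, where the calculation gives a 7.8 kcal/mol barrier at B3LYP-D3(BJ)/def2-SVP in the gas phase, in electronic energy, above the separated molecules. For the whole step you have a -47.4 kcal/mol reaction energy at B3LYP-D3(BJ)/def2-SVP in the gas phase, in electronic energy, between the separate, relaxed molecules of the two sides.

What does the dispersion term do to that barrier? At B3LYP-D3(BJ)/def2-SVP, in electronic energy, the D3(BJ) dispersion term lowers the barrier, counted from the separated molecules, by 9.6 kcal/mol. Now leave that term out and stay on the same basis set. This single point carries a 17.4 kcal/mol barrier at B3LYP/def2-SVP//B3LYP-D3(BJ)/def2-SVP in the gas phase, in electronic energy, above the separated molecules. The whole step comes to a -38.5 kcal/mol reaction energy at B3LYP/def2-SVP//B3LYP-D3(BJ)/def2-SVP in the gas phase, in electronic energy, between the separate, relaxed molecules of the two sides.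

Next swap the basis set, with the term still left out. You get a 16.8 kcal/mol barrier at B3LYP/6-31G(d)//B3LYP-D3(BJ)/def2-SVP in the gas phase, in electronic energy, above the separated molecules. Beside it stands a -40.0 kcal/mol reaction energy at B3LYP/6-31G(d)//B3LYP-D3(BJ)/def2-SVP in the gas phase, in electronic energy, between the separate, relaxed molecules of the two sides. How large is the shift from the geometry's own level? In electronic energy in the gas phase, the change from B3LYP-D3(BJ)/def2-SVP to B3LYP/6-31G(d)//B3LYP-D3(BJ)/def2-SVP raises the barrier, counted from the separated molecules, by 9.0 kcal/mol.

Put the term back and take another basis set. Here you find a 13.4 kcal/mol barrier at B3LYP-D3(BJ)/def2-TZVP//B3LYP-D3(BJ)/def2-SVP in the gas phase, in electronic energy, above the separated molecules. The whole step comes to a -40.0 kcal/mol reaction energy at B3LYP-D3(BJ)/def2-TZVP//B3LYP-D3(BJ)/def2-SVP in the gas phase, in electronic energy, between the separate, relaxed molecules of the two sides. And the shift? In electronic energy in the gas phase, the change from B3LYP-D3(BJ)/def2-SVP to B3LYP-D3(BJ)/def2-TZVP//B3LYP-D3(BJ)/def2-SVP raises the barrier, counted from the separated molecules, by 5.6 kcal/mol.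

Two levels remain, each with a functional of its own. The first carries a 12.1 kcal/mol barrier at M06-2X/6-311+G(d,p)//B3LYP-D3(BJ)/def2-SVP in the gas phase, in electronic energy, above the separated molecules. With it goes a -47.8 kcal/mol reaction energy at M06-2X/6-311+G(d,p)//B3LYP-D3(BJ)/def2-SVP in the gas phase, in electronic energy, between the separate, relaxed molecules of the two sides. In electronic energy in the gas phase, the change from B3LYP-D3(BJ)/def2-SVP to M06-2X/6-311+G(d,p)//B3LYP-D3(BJ)/def2-SVP raises the barrier, counted from the separated molecules, by 4.3 kcal/mol.

The last single point carries a 15.7 kcal/mol barrier at ωB97X-D/def2-TZVP//B3LYP-D3(BJ)/def2-SVP in the gas phase, in electronic energy, above the separated molecules. With it goes a -46.9 kcal/mol reaction energy at ωB97X-D/def2-TZVP//B3LYP-D3(BJ)/def2-SVP in the gas phase, in electronic energy, between the separate, relaxed molecules of the two sides. In electronic energy in the gas phase, the change from B3LYP-D3(BJ)/def2-SVP to ωB97X-D/def2-TZVP//B3LYP-D3(BJ)/def2-SVP raises the barrier, counted from the separated molecules, by 7.9 kcal/mol.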